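A: Two bonds are at stake in `CS[C:3](=[S:8])[O:9][CH2:1]/[CH:2]=[CH:4]/c1ccccc1F>>CS[C:3]([S:8][C@@H:4](c1ccccc1F)[CH:2]=[CH2:1])=[O:9]`: S8-C4 forms and O9-C1 breaks.

B: What else changes in the drawing?

A: C3-O9 rises to a double bond and S8-C3 drops to a single bond. C1-C2 rises to a double bond and C2-C4 drops to a single bond. The fluorophenyl ring stays on C4 and the methylthio group stays on C3.

A: The step drawn here, read from left to right, is a [3,3] rearrangement of an O-allylic thiono compound to the S-allylic thiolo compound, drawn as one step.

B: Where does the geometry come from?

A: The saddle point and the minima on both sides were optimised at B3LYP-D3(BJ)/def2-SVP in the gas phase. Every other level is a single point on those geometries. At the saddle point the reacting atoms form a ring of six atoms, in a boat shape.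

B: Then the questions are these. How high is the barrier at each level? How far does each number lie from the one at the geometry's own level? And what is the reaction energy at each?

A: For the energies, unless the sentence names something else, read every energy as electronic energy at B3LYP-D3(BJ)/def2-SVP in the gas phase and every barrier as measured from the reactant at its lowest located minimum. The shifts come first, one level at a time.

B: Start with B3LYP/6-31G(d).

A: Set against B3LYP-D3(BJ)/def2-SVP, B3LYP/6-31G(d)//B3LYP-D3(BJ)/def2-SVP raises the barrier, counted from the reactant at its lowest located minimum, by 4.7 kcal/mol; both barriers are in electronic energy in the gas phase.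

B: Now M06-2X/6-311+G(d,p).

A: Set against B3LYP-D3(BJ)/def2-SVP, M06-2X/6-311+G(d,p)//B3LYP-D3(BJ)/def2-SVP raises the barrier, counted from the reactant at its lowest located minimum, by 6.4 kcal/mol; both barriers are in electronic energy in the gas phase.

B: And M06-2X/def2-TZVP?

A: Set against B3LYP-D3(BJ)/def2-SVP, M06-2X/def2-TZVP//B3LYP-D3(BJ)/def2-SVP raises the barrier, counted from the reactant at its lowest located minimum, by 8.5 kcal/mol; both barriers are in electronic energy in the gas phase.

B: That leaves ωB97M-V/def2-TZVP.

A: Set against B3LYP-D3(BJ)/def2-SVP, ωB97M-V/def2-TZVP//B3LYP-D3(BJ)/def2-SVP raises the barrier, counted from the reactant at its lowest located minimum, by 6.3 kcal/mol; both barriers are in electronic energy in the gas phase.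

B: Now the barriers themselves, in that same order of levels.

A: The barrier in electronic energy above the reactant at its lowest located minimum in the gas phase, always with the saddle point and the minima on both sides as optimised at B3LYP-D3(BJ)/def2-SVP, comes to 23.1 kcal/mol at B3LYP-D3(BJ)/def2-SVP, 27.8 kcal/mol at B3LYP/6-31G(d), 29.5 kcal/mol at M06-2X/6-311+G(d,p), 31.6 kcal/mol at M06-2X/def2-TZVP and 29.4 kcal/mol at ωB97M-V/def2-TZVP.

B: And the reaction energies, in the same order?

A: The step from left to right carries a reaction energy of -7.6 kcal/mol at B3LYP-D3(BJ)/def2-SVP in the gas phase, in electronic energy, between the reactant and the product, each at its lowest located minimum. Next comes a reaction energy of -3.8 kcal/mol at B3LYP/6-31G(d)//B3LYP-D3(BJ)/def2-SVP in the gas phase, in electronic energy, between the reactant and the product, each at its lowest located minimum. Then there is a reaction energy of -8.6 kcal/mol at M06-2X/6-311+G(d,p)//B3LYP-D3(BJ)/def2-SVP in the gas phase, in electronic energy, between the reactant and the product, each at its lowest located minimum. The same geometries also carry a reaction energy of -7.6 kcal/mol at M06-2X/def2-TZVP//B3LYP-D3(BJ)/def2-SVP in the gas phase, in electronic energy, between the reactant and the product, each at its lowest located minimum. Finally comes a reaction energy of -10.2 kcal/mol at ωB97M-V/def2-TZVP//B3LYP-D3(BJ)/def2-SVP in the gas phase, in electronic energy, between the reactant and the product, each at its lowest located minimum.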